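`c1(OC[CH:3]=[CH2:5])c(ccc(C(=O)O[C@@H]2CCCS(=O)(=O)C[C@H]2NC(=O)c2ccc(cc2)O)[c:7]1)C(=O)[C@H]1[C@@H](C=CC=C1O)C(O)=O`

Two bonds need reading, C5-C7 and C5-C3, in this step: `c1(OC[CH:3]=[CH2:5])c(ccc(C(=O)O[C@@H]2CCCS(=O)(=O)C[C@H]2NC(=O)c2ccc(cc2)O)[c:7]1)C(=O)[C@H]1[C@@H](C=CC=C1O)C(O)=O>>OC1=CC=C[C@H]([C@@H]1C(c1c2OC[CH:3][CH2:5][c:7]2c(C(O[C@H]2[C@H](NC(=O)c3ccc(O)cc3)CS(CCC2)(=O)=O)=O)cc1)=O)C(=O)O`. C5-C7 is the new bond. C5-C3 drops to a single bond, and the drawing shows no bond broken outright. The drawing shows an attack of an aryl radical on an allyl group that closes a six-membered ring.

Now the surroundings of the reacting atoms. C7 is the carbon of the benzene ring that carries the radical in the reactant, and it bears no hydrogen. One neighbour of C7 holds the ester group, and the other holds the ether oxygen of the allyl group. That oxygen is joined to a methylene, the methylene is joined to C3, and C5 is the terminal methylene of the double bond. So the tether from the ring reaches C5 through the oxygen, the methylene and C3. In the product the unpaired electron stands on C3, inside the new ring, and C5 is a ring methylene.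

How long is C5-C7 in the transition state? Has C5-C3 stretched there, or does it look like the double bond of the reactant?

The optimised structure shows C5-C7 measuring 2.35 Å at the transition state, alongside C5-C3 measuring 1.34 Å in the transition structure. Set beside that is C5-C3 measuring 1.32 Å at the path's start. The other side of the step has a C5-C3 distance of 1.48 Å in the path's last minimum, with C5-C7 of length 1.51 Å at the product end.

How high is the climb, and where does the step finish? Behind the structures and energies stands OrbMol v2 (a neural network potential). For the energies, the zero is the starting minimum, in gas-phase free energy (298 K, 1 atm, low modes after Grimme). Closing the ring needs a 5.0 kcal/mol barrier. The step as a whole comes with a -37.8 kcal/mol reaction energy, from one end of the path to the other. The path started from one initial conformer. The potential was built to copy ωB97M-V with def2-TZVPD.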